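When this sulfine meets the alkyne, which way round can the two molecules join, and how high is the barrier each way?

Let us start with the drawings, before any calculation. Both paths begin from the same two structures. One is `CCOC(=O)/[CH:8]=[S+:2]/[O-:3]`, a chain of three atoms, C8, S2 and O3, with a formal plus charge on S2 and a formal minus charge on O3. C8 carries the ester group and a hydrogen. The other is the alkyne `FC(F)(F)[C:5]#[CH:9]`, where C5 carries the trifluoromethyl group and C9 carries a hydrogen.

Now look at the ends. The chain has two reactive ends, C8 and O3, and the triple bond has two ends, C5 and C9. Each end of the chain has to find an end of the alkyne, and there are two ways of pairing them.

One pairing joins C8 to C5 and O3 to C9, as drawn here: `CCOC(=O)/[CH:8]=[S+:2]/[O-:3].FC(F)(F)[C:5]#[CH:9]>>CCOC(=O)[C@H:8]1[S:2][O:3][CH:9]=[C:5]1C(F)(F)F`. The substituted carbon at carbon path: this sulfine has two forms, and this step starts from the one with the larger group on carbon across from the oxygen; its barrier and reaction energy count from that form alone. Read the product closely. C8-C5 forms, O3-C9 forms, and the carbon with the trifluoromethyl group ends up bonded to C8.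

The other pairing swaps the alkyne's ends: `CCOC(=O)/[CH:8]=[S+:2]/[O-:3].FC(F)(F)[C:5]#[CH:9]>>CCOC(=O)[C@@H:8]1[S:2][O:3][C:5](C(F)(F)F)=[CH:9]1`. The substituted carbon at oxygen path: this sulfine has two forms, and this step starts from the one with the larger group on carbon across from the oxygen; its barrier and reaction energy count from that form alone. Here C8-C9 forms, O3-C5 forms, and the carbon with the trifluoromethyl group ends up bonded to O3.

Apart from that swap, the two drawings run alike. Each product is a ring of five atoms: C8, S2, O3 and the two alkyne carbons. In each, C8-S2 drops to a single bond, and the triple bond between C5 and C9 is now a double bond in the ring.

That leaves three open questions. How far have the new bonds come at each transition state? How high is each barrier? And in what do the two transition states differ?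

Take the geometry to begin with. Charges are IAO charges and bond orders are Wiberg bond orders in the IAO basis, at B3LYP-D3(BJ)/def2-SVP. In each transition state the reacting atoms form a ring of five atoms, and in each the ester carbonyl group is s-trans to the reacting C8-S2 double bond. The optimised structure of the one pairing has 2.28 Å for C8-C5 and 2.06 Å for O3-C9 at the transition state of the substituted carbon at carbon path. Which of its two new bonds has come further? C8-C5 and O3-C9 are about equally far along at the transition state of the substituted carbon at carbon path. The other saddle point has 2.20 Å for C8-C9 and 2.13 Å for O3-C5 at the transition state of the substituted carbon at oxygen path. And where do the two saddle points stand along their paths? The transition state is early in both paths.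

Now we can turn to the heights. What follows is electronic energy at ωB97M-V/def2-TZVP on geometries from B3LYP-D3(BJ)/def2-SVP in the gas phase, with each barrier counted from the separated molecules, wherever nothing else is named. Set the two barriers side by side, and in the calculation from the substituted carbon at carbon path to the substituted carbon at oxygen path the barrier in electronic energy above the separated molecules at ωB97M-V/def2-TZVP//B3LYP-D3(BJ)/def2-SVP in the gas phase goes up by 1.7 kcal/mol, from 18.3 kcal/mol to 20.0 kcal/mol. That gives us the verdict: the substituted carbon at carbon path is favoured over the substituted carbon at oxygen path, of the paths computed.

What, then, of the charges at the two transition states? Begin with the chain's two ends, C8 and O3: the two paths are about the same in the charge on C8 and the charge on O3, all at the transition state. Next come the alkyne carbons, where each path has its own values. The one saddle point carries a charge of -0.14 e on C5 at the transition state of the substituted carbon at carbon path and a charge of -0.06 e on C9. The other carries a charge of -0.18 e on C9 at the transition state of the substituted carbon at oxygen path and a charge of -0.02 e on C5.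

You may also ask about the two rings at the end of the paths. In the calculation, the reaction energy in electronic energy between the separate, relaxed molecules of the two sides at ωB97M-V/def2-TZVP//B3LYP-D3(BJ)/def2-SVP in the gas phase on the substituted carbon at carbon path, -59.8 kcal/mol, is lower than that on the substituted carbon at oxygen path, -56.3 kcal/mol.

And how far does the gap in barriers hang on the method? Compare it with this result: the barrier in electronic energy above the separated molecules at B3LYP-D3(BJ)/def2-SVP in the gas phase on the substituted carbon at carbon path, 7.4 kcal/mol, is lower than that on the substituted carbon at oxygen path, 10.2 kcal/mol.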